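`FC(F)[C:3]#[N+:2][CH2-:4].FC(F)(F)[C:1]#[N:5]`

What does swapping the methoxymethyl group on C3 for a difluoromethyl group do to this ring closure?

Begin with what stays the same. Both reactions use the nitrile `[N:5]#[C:1]C(F)(F)F`, with its trifluoromethyl group on C1 and its nitrogen N5. Both use a partner built on the chain of atoms C3, N2 and C4, with a methylene end at C4. In both, C3-C1 forms and C4-N5 forms in the same step. The product is a five-membered ring. The difluoromethyl member is drawn as `FC(F)[C:3]#[N+:2][CH2-:4].FC(F)(F)[C:1]#[N:5]>>FC(F)[C:3]1=[N:2][CH2:4][N:5]=[C:1]1C(F)(F)F`, and the methoxymethyl member as `COC[C:3]#[N+:2][CH2-:4].FC(F)(F)[C:1]#[N:5]>>COC[C:3]1=[N:2][CH2:4][N:5]=[C:1]1C(F)(F)F`.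

What differs is the group on C3, and nothing else. That group sits directly on an atom that gains a bond, and C4, the other atom that gains a bond, stands beyond N2 at the opposite end of the chain. Three questions are open. How high is the barrier in each member? What happens at C3-C1, right beside the group? What happens at C4-N5, away from it?

For the energies, energies are given in electronic energy at ωB97M-V/def2-TZVP//B3LYP-D3(BJ)/def2-SVP in the gas phase and a barrier is counted from the complex of the two partners, unless something else is named. In this pair, from the methoxymethyl member to the difluoromethyl member the barrier in electronic energy above the complex of the two partners at ωB97M-V/def2-TZVP//B3LYP-D3(BJ)/def2-SVP in the gas phase goes up by 2.5 kcal/mol, from 3.3 kcal/mol to 5.8 kcal/mol. The method that built the geometries gives a second pair of barriers. The methoxymethyl member shows a barrier of 1.6 kcal/mol in electronic energy above the complex of the two partners at B3LYP-D3(BJ)/def2-SVP in the gas phase for the methoxymethyl member. The difluoromethyl member shows a barrier of 3.5 kcal/mol in electronic energy above the complex of the two partners at B3LYP-D3(BJ)/def2-SVP in the gas phase for the difluoromethyl member.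

Now look at the transition states, and for these bond orders are Wiberg bond orders in the IAO basis, at B3LYP-D3(BJ)/def2-SVP. As for their place on the path, the transition state is early in both members. Take C3-C1 to begin with, the new bond on the atom that carries the group. The optimised structures have 2.20 Å for C3-C1 and 2.67 Å for C4-N5 at the transition state of the methoxymethyl member, and 2.19 Å for C3-C1 and 2.55 Å for C4-N5 at the transition state of the difluoromethyl member. Set side by side, the two members are about the same in the C3-C1 distance, the share of its change in bond order that C3-C1 has made and the share of its change in bond order that C4-N5 has made, all at the transition state.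

Where does each step end? The reaction energy in electronic energy between the minima at the two ends of the path at ωB97M-V/def2-TZVP//B3LYP-D3(BJ)/def2-SVP in the gas phase for the difluoromethyl member, -66.6 kcal/mol, is higher than that for the methoxymethyl member, -67.8 kcal/mol.

The bond at the other end of the chain is C4-N5. In the optimised structures, C4-N5 at the transition state of the methoxymethyl member, 2.67 Å, is longer than that bond at the transition state of the difluoromethyl member, 2.55 Å.

Which C4-N5 distance goes with the lower barrier in this pair?

In this pair the lower barrier in electronic energy above the complex of the two partners at ωB97M-V/def2-TZVP//B3LYP-D3(BJ)/def2-SVP in the gas phase goes with the longer C4-N5 distance at the transition state.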